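Begin at the reactant end of the path, before any bond has started to change. The molecule you meet there is `CO[B:3](OC)[CH2:2][C:9](c1ccc(Cl)cc1)=[O:7]`, and the molecule at the product end is `CO[B:3](OC)[O:7][C:9](c1ccc(Cl)cc1)=[CH2:2]`. The step drawn here, read from left to right, is a 1,3-shift of boron from carbon to oxygen in an alpha-boryl ketone. Now let us read the reactant atom by atom. What does B3 carry? It carries three groups: two methoxy groups, each joined to boron through its oxygen, and the methylene carbon C2. You will find no formal charge anywhere in the molecule. What stands on C2? Two hydrogens, the boron B3 and the carbonyl carbon C9. And what stands on C9? It bears O7 through a double bond, then C2, then a benzene ring with a chlorine atom para to the point of attachment. O7 at this end is bonded to C9 alone. So the four reacting atoms make an open chain, B3, C2, C9, O7, with boron at one end and oxygen at the other.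

Which bonds have to change on the way to the product? Compare the two drawings. B3-O7 forms, so boron ends up attached to the oxygen. B3-C2 breaks, so C2 carries no boron in the product. C2-C9 rises to a double bond. C9-O7 drops to a single bond. That makes one bond formed and one broken, plus two bonds that change their order.

What does the product end look like, then? B3 carries three oxygens: those of the two methoxy groups and O7. O7 bridges B3 and C9. C2 is now a terminal methylene carbon with its two hydrogens, and C9 bears O7, the chlorinated ring and the double bond to C2. Which groups ride along unchanged? The two methoxy groups stay on boron from one end of the path to the other, and the ring with its chlorine stays on C9.

Energies are electronic, at B3LYP-D3(BJ)/def2-SVP in the gas phase, counted from the minimum at the reactant end of the path; how far a bond has come means the share made of its change in Wiberg bond order between the path's two ends. This step's barrier is 25.0 kcal/mol and its reaction energy -8.8 kcal/mol. At the saddle point B3-O7 measures 1.60 Å (bond order 0.63) and B3-C2 measures 1.87 Å (bond order 0.53). At the saddle point the two forming and breaking bonds have come 52% of their way on the mean; its class, 32 steps computed alike, has a median of 52%, with eight of ten from 50% to 54%: this step lies inside that span. Cut in two at their median reaction energy, -14.0 kcal/mol, these steps stand so: the more downhill half has its saddle points at a median of 51%, the other half at 52%: within a point of each other: in this class the two halves do not part; this step is of the less downhill half. Three classes, computed alike and ordered by their median reaction energies, each with that median and, behind it, the median of how far the bonds have come at its saddle points: a 1,3-dipolar cycloaddition of a nitrile sulfide to an alkene, 662 steps: -34.8 kcal/mol, 27%; this step's class, 32 steps: -14.0 kcal/mol, 52%; a Chugaev elimination, 61 steps: +3.3 kcal/mol, 45%. Eight of ten or more of the steps of this step's class keep within 2 points of its median; allow for as much on a next step of the class. At the more reliable ωB97M-V/def2-TZVP the median reaction energy for the 1,3-dipolar cycloaddition of a nitrile sulfide to an alkene would be about -45 kcal/mol in place of -34.8 kcal/mol.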